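Start with the groups next to the metal, in this step where a copper complex meets a brominated chromone: `Cc1nnc(SCc2coc3cc[c:4]([Br:2])cc3c2=O)o1.[Cu:1]<-1([N:3]2CCCC2=O)<-[n]2ccccc2-c2[n]1cccc2>>[Cu:1]<-1(<-[n]2c(-c3[n]1cccc3)cccc2)([N:3]1CCCC1=O)([Br:2])[c:4]1ccc2occ(c(c2c1)=O)CSc1oc(C)nn1`. What holds the metal? In the starting complex Cu1 holds bipyridine and a deprotonated pyrrolidinone. Arrows in the drawing mark ligands that give both electrons of the bond. Both rings of the bipyridine are pyridine rings, joined carbon to carbon, and N3 belongs to a lactam ring whose carbonyl carbon is bonded to it. Structures and energies come from OrbMol v2 (a neural network potential). Now turn to the partner: Br2 sits on C4, a carbon of the benzene ring of the chromone, and a methylene carbon on the pyranone ring leads through sulfur to a methyl oxadiazole ring. The two molecules form a single complex at the start. The aryl halide is not yet bound to Cu1 at the start, and its approach is part of the climb. And what does the step do? In kind, the step is an oxidative addition of an aryl halide to a neutral copper complex. By the drawing, Cu1-C4 and Cu1-Br2 form, and C4-Br2 breaks. All three points were computed with paired spins, as a singlet.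

The forecaster saw the structures, the type of step, the method and a remark on the start, and no number. The forecaster took Cu1 for an electron-rich centre, with the bipyridine and above all the anionic amide nitrogen N3 pushing density onto it, yet still judged the move to trivalent copper costly, as the metal holds its d electrons tightly. The aryl bromide looked only mildly activated: the ring oxygen donated a little, the ketone side withdrew a little, and C4 seemed to accept metal density a little better than the carbon of plain bromobenzene. The thioether and oxadiazole arm was thought to do little, apart from perhaps steadying the start through contact and thereby adding to the climb. The forecaster pictured one concerted and fairly late saddle point, with Cu1-C4 almost formed and C4-Br2 stretched well past its normal length. The forecaster reasoned that the gas phase offered no help for charge separation and that the lost stacking contact cost energy too, which pushed its estimate for the barrier upward. The trivalent product was placed uphill, as the new copper bonds seemed unable to repay the broken carbon-bromine bond and the oxidation penalty.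

Which bond do you watch first? At the saddle point C4-Br2 measures 2.27 Å; it is 1.90 Å in the first minimum and 2.93 Å in the second minimum. How did the forecaster do on that bond? On C4-Br2 in the transition state the forecaster said 2.22 Å, which is 0.05 Å too short. And the new bond to carbon? Cu1-C4 goes from 2.01 Å at the transition state to 1.89 Å in the second minimum. How did that estimate fare? On Cu1-C4 at the saddle point the forecaster gave 2.00 Å, which is 0.01 Å too short. What about the bromine on the metal? Cu1-Br2 moves from 2.36 Å at the transition state to 2.31 Å in the second minimum. And the amide nitrogen? Cu1-N3 is 1.97 Å at the transition state and 1.88 Å in the second minimum. What happens to the angles around Cu1? The angle C4-Cu1-Br2 is 62° at the saddle and 88° in the second minimum. The angle N3-Cu1-C4 goes from 94° in the transition structure to 84° in the second minimum. Now for the energies. OrbMol v2 was fitted to ωB97M-V/def2-TZVPD; a small network taught at that level on like steps corrected its electronic energies. The electronic energies hold no zero-point energy. What does the climb cost? Gas-phase electronic energy is meant, measured from the starting form. The computation finds an activation barrier of 34.3 kcal/mol. A single conformer and arrangement of the partners was followed, and a lower one may exist. How did the forecast do here? The guess for the barrier, 27.0 kcal/mol, came out 7.3 kcal/mol too low. And where does the step end? Counted from the start, the final form is 25.6 kcal/mol higher. For end minus start the guess stood at 11.0 kcal/mol, 14.6 kcal/mol too low. At the end of this step one nitrogen of the chelating ligand is held only loosely by copper.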